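Pair to keep: `CO[C@H:6]1[C:5](=O)[CH:7]=[C:2]1C1CCCC1>>CO/[CH:6]=[C:2](/C1CCCC1)[CH:7]=[C:5]=O` and `CO[C@@H:6]1[C:5](=O)[CH:7]=[C:2]1O[Si](C)(C)C>>CO/[CH:6]=[C:2](/O[Si](C)(C)C)[CH:7]=[C:5]=O`. Read from left to right, both reactions drawn here are of one class: each is an electrocyclic ring opening of a cyclobutenone to a vinylketene.

One change separates the two structures: the group on C2 is a cyclopentyl ring in the cyclopentyl member and a trimethylsiloxy group, attached through its oxygen, in the trimethylsiloxy member. Everything else is shared. Each reactant is a four-membered ring of C2, C6, C5 and C7. C5 is the ketone carbon, C6 is a saturated carbon bearing a methoxy group and one hydrogen, C7 bears one hydrogen, and C7 and C2 share the ring double bond. The one bond drawn as breaking is C5-C6, and no new bond forms between separate atoms, so the ring opens. In the same step C5-C7 rises to a double bond, C2-C6 rises to a double bond, and C7-C2 drops to a single bond. The varied group sits directly on a reacting atom: C2 takes part in two of these bond changes and is the neighbour of C6, one end of the breaking bond. The link from C2 to the group stays intact. Each product is an open-chain vinylketene: C5 is the ketene carbon, double-bonded to its oxygen and to C7, C7 is attached to C2, and C2 carries the group and is double-bonded to C6, which keeps the methoxy group.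

Each structure is optimised at B3LYP-D3(BJ)/def2-SVP, and the harmonic frequencies are computed on it at the same level; at 1.0 kcal/mol or less a gap counts as too close to call; the zero of both barriers is the reactant at its lowest located minimum; the level B3LYP-D3(BJ)/def2-SVP and the gas phase apply to every barrier here; the zero-point-corrected energy is the electronic energy plus the zero-point energy of the harmonic vibrations. In electronic energy, the cyclopentyl member has a barrier of 37.1 kcal/mol and the trimethylsiloxy member one of 35.2 kcal/mol, a gap of 1.9 kcal/mol with the trimethylsiloxy member as the lower. In the zero-point-corrected energy the calculation gives 34.6 kcal/mol for the cyclopentyl member and 33.1 kcal/mol for the trimethylsiloxy member: the two lie 1.5 kcal/mol apart, and the trimethylsiloxy member has the lower barrier. With the change of the kind of energy the cyclopentyl member's barrier moves by -2.5 kcal/mol and the trimethylsiloxy member's by -2.1 kcal/mol; with its sign, as the trimethylsiloxy member's barrier less the cyclopentyl member's, the gap reads -1.9 kcal/mol and then -1.5 kcal/mol: a move of 0.4 kcal/mol. Taking the counted pairs of the class together, 350 pairs of 307 reactions, a single barrier moves by a median of 1.7 kcal/mol, the gap of a pair by a median of 0.1 kcal/mol, signs left aside; eight of ten gaps stay within 0.2 kcal/mol; 237 of the pairs have a gap that is called in electronic energy: in the zero-point-corrected energy the order is kept in 230 of these, turned round in none and too close to call in 7; this pair is one of those counted. With a further pair of the class in view, carry the gap over from electronic energy to the zero-point-corrected energy unchanged and allow 0.2 kcal/mol, which covers eight cases of ten; the barriers themselves move at least twice as far: 1.7 kcal/mol in the median against 0.1 kcal/mol; how true the harmonic treatment is lies outside these numbers. Worked on this pair: a move of 0.4 kcal/mol, beyond the allowance of 0.2 kcal/mol; the pair's order holds: the trimethylsiloxy member has the lower barrier in electronic energy and in the zero-point-corrected energy.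

How often such an estimate holds was counted on some computed cases of the class; for further cases it may hold less often.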